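`CC1(C(=O)C(F)(F)F)CC[C:1](=[O+:9][O-:7])[CH2:2]C1`

As drawn, C1 carries the carbonyl oxide group and its neighbour C2 is a methylene carbon: `CC1(C(=O)C(F)(F)F)CC[C:1](=[O+:9][O-:7])[CH2:2]C1>>C[C@@]1(C(=O)C(F)(F)F)CC[C:1]([O:9][OH:7])=[CH:2]C1`. The step drawn here, read from left to right, is a 1,4-shift of a hydrogen from the syn alkyl group of a carbonyl oxide to its end oxygen. The reactant is built on a six-membered carbocycle. C1 is doubly bonded to O9, which bears a formal positive charge, and O9 is bonded to O7, which bears a formal negative charge. The third neighbour of C1 is a ring methylene group. C2 carries H2, a second hydrogen and a ring methylene group. The ring carbon opposite C1 carries a methyl group and a trifluoroacetyl group. H2 passes from C2 to O7: the H2-C2 bond breaks and the H2-O7 bond forms. C2-C1 rises to a double bond, and C1-O9 drops to a single bond. The product carries no formal charges: C1 is now an alkene carbon bearing a hydroperoxy group, with O9 bonded to C1 and the former H2 bonded to O7, and C2 is an alkene carbon bearing one hydrogen. In the reactant, the carbon with the methyl group has two identical ring branches. In the product the branches differ, one running through C2, and this carbon is drawn as a stereocentre of one configuration. No structure was relaxed in a solvent model: each such model acts on the gas-phase geometries as they are; every barrier is taken from the reactant at its lowest located minimum; the barriers told here are electronic energies, all at B3LYP-D3(BJ)/def2-SVP. The barrier of this step is 14.6 kcal/mol in the gas phase, 16.3 kcal/mol in a conductor-like polarizable continuum model of toluene: a change of +1.7 kcal/mol. In the class as counted, 63 steps, the barrier shifts by a median of +1.0 kcal/mol, in eight of ten steps by +0.5 kcal/mol to +1.6 kcal/mol; this step is not one of the counted; it lies above that span. When a further step of the class is taken up, the barrier in the gas phase plus 1.0 kcal/mol serves as the estimate of the one in the conductor-like model of toluene; that estimate has a margin of 0.6 kcal/mol, the span's greatest distance from the median; such a margin leaves the continuum model's own error aside; at 0.6 kcal/mol the margin is over half of the median's 1.0 kcal/mol: the rule says which way the barrier shifts rather than how far. For the step at hand, 14.6 kcal/mol plus 1.0 kcal/mol gives 15.6 kcal/mol; the calculation in the conductor-like model of toluene gives 16.3 kcal/mol, a distance of 0.7 kcal/mol, outside the margin; with nothing added the gap would be 1.7 kcal/mol.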